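`CC(=O)/[CH:5]=[N+:2](\C)[CH2-:7].C[C:9](CO)=[CH2:1]`

Start with what sits where. C5 carries the acetyl group and is double-bonded to N2, which has a positive formal charge and a methyl group. C7, the other neighbour of N2, is a bare methylene with a negative formal charge. On the alkene, C9 carries a methyl group and a hydroxymethyl group, and C1 is the terminal methylene.

The step as drawn: `CC(=O)/[CH:5]=[N+:2](\C)[CH2-:7].C[C:9](CO)=[CH2:1]>>CC(=O)[C@H:5]1[N:2](C)[CH2:7][C@:9](C)(CO)[CH2:1]1`.

The step drawn here, read from left to right, is a 1,3-dipolar cycloaddition of an azomethine ylide to an alkene.

Two bonds form, C5-C1 and C7-C9. The acetyl group stays on C5, and C9 ends as a quaternary carbon with its methyl and hydroxymethyl groups. The product is a five-membered ring holding one nitrogen.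

How high should the climb be, and how much energy should come back? The forecaster reasoned that the acetyl group should spread charge away from C5. It reasoned that C7 should be the richer nucleophile. The forecaster pictured the alkene as a modest partner for want of any withdrawing group. One would expect the high-lying filled orbital of the ylide to drive the step. The forecaster judged the barrier by analogy with acyl-stabilized ylides adding to simple alkenes. The forecaster reasoned that swapping a pi bond and a charge-separated ylide for two sigma bonds should be strongly exothermic; it thought that the acyl group should reduce the drop somewhat.

From here on, here the level is ωB97M-V/def2-TZVP//B3LYP-D3(BJ)/def2-SVP in the gas phase, energies are told in electronic energy and a barrier is measured from the separated molecules, save where something else is named. The calculation gives the endo transition state, with the acetyl carbonyl s-cis to the C5-N2 double bond, a 5.5 kcal/mol barrier at ωB97M-V/def2-TZVP//B3LYP-D3(BJ)/def2-SVP in the gas phase, in electronic energy, above the separated molecules. On the height of the climb, the blind forecast of 12.0 kcal/mol for the barrier in electronic energy above the separated molecules at ωB97M-V/def2-TZVP//B3LYP-D3(BJ)/def2-SVP in the gas phase lies 6.5 kcal/mol over the calculated value.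

The same saddle point carries a different number in each kind of energy, so I go through them in turn. The first correction brings a 7.0 kcal/mol barrier at ωB97M-V/def2-TZVP//B3LYP-D3(BJ)/def2-SVP in the gas phase, in electronic energy with zero-point energy, above the separated molecules. Next in line comes a 6.5 kcal/mol barrier at ωB97M-V/def2-TZVP//B3LYP-D3(BJ)/def2-SVP in the gas phase, in enthalpy, above the separated molecules.

The free energy of activation is the difference in Gibbs free energy between the saddle point and the starting molecules in their standard state, the quantity a rate constant depends on.

The harmonic treatment opens with an 18.8 kcal/mol barrier at ωB97M-V/def2-TZVP//B3LYP-D3(BJ)/def2-SVP in the gas phase, in free energy (harmonic, 1 atm), above the separated molecules. Handling the low modes separately gives a 20.1 kcal/mol barrier at ωB97M-V/def2-TZVP//B3LYP-D3(BJ)/def2-SVP in the gas phase, in free energy (low modes after Grimme, 1 atm), above the separated molecules. The standard state comes at the end of the list. The harmonic route arrives at a 16.9 kcal/mol barrier at ωB97M-V/def2-TZVP//B3LYP-D3(BJ)/def2-SVP in the gas phase, in free energy (harmonic, 1 M), above the separated molecules. The Grimme route arrives at an 18.2 kcal/mol barrier at ωB97M-V/def2-TZVP//B3LYP-D3(BJ)/def2-SVP in the gas phase, in free energy (low modes after Grimme, 1 M), above the separated molecules.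

Now where the step leads. The step closes with a reaction energy of -61.9 kcal/mol at ωB97M-V/def2-TZVP//B3LYP-D3(BJ)/def2-SVP in the gas phase, in electronic energy, between the separate, relaxed molecules of the two sides. The blind forecast of -42.0 kcal/mol for the reaction energy in electronic energy between the separate, relaxed molecules of the two sides at ωB97M-V/def2-TZVP//B3LYP-D3(BJ)/def2-SVP in the gas phase lies 19.9 kcal/mol over the calculated value. Its path runs to a reaction energy of -50.5 kcal/mol at ωB97M-V/def2-TZVP//B3LYP-D3(BJ)/def2-SVP in the gas phase, in electronic energy, between the minima at the two ends of the path. A second figure stands at a reaction energy of -41.3 kcal/mol at B3LYP-D3(BJ)/def2-SVP in the gas phase, in electronic energy, between the minima at the two ends of the path.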